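Student: A carbene and a hydrosilane become one molecule in this step; what changes at the atoms, and how do I put a figure on its reaction energy?

Tutor: Let us read the groups off the drawing, one side at a time: `C[C:3][Cl:5].COC[SiH:8](C)C>>COC[Si:8](C)(C)[C@@H:3](C)[Cl:5]`.

As drawn, from left to right, this step is an insertion of a singlet carbene into the Si-H bond of a hydrosilane.

On the left stand two molecules. In `C[C:3][Cl:5]`, C3 is the carbene carbon, drawn with two bonds: one to a methyl group and one to the chlorine Cl5. In `COC[SiH:8](C)C`, Si8 carries H8, two methyl groups and a methoxymethyl group, whose ether oxygen lies one carbon away from the silicon. On the right stands one molecule, `COC[Si:8](C)(C)[C@@H:3](C)[Cl:5]`, a silane with a chloroethyl group on Si8. Two bonds are new on this side: C3-Si8 forms, and C3-H8 forms. One bond is gone: Si8-H8 breaks. C3, the carbene carbon of the left side, is a stereocentre in the product, drawn as a single enantiomer.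

The class is one in which two molecules become one; for both reaction energies the reactant side's energy is taken off the product side's: a difference between the separate, relaxed molecules of the two sides; a single level serves throughout, B3LYP-D3(BJ)/def2-SVP in the gas phase, for geometries and harmonic frequencies too; free energies are for ideal gases at 298.15 K, each species at 1 atm. In electronic energy the reaction energy is -95.4 kcal/mol, in free energy -76.8 kcal/mol: this step's correction comes to +18.6 kcal/mol. The entropy term alone comes to +13.6 kcal/mol: the product is one molecule where two moved and turned freely, and that motion is now vibration; zero-point energy and thermal enthalpy make up the other +5.0 kcal/mol of the correction. Taking every class together, over 22,021 computed steps in which two molecules become one, none larger than 28 non-hydrogen atoms, the corrections have their median at +18.1 kcal/mol; +16.1 kcal/mol to +19.7 kcal/mol holds four in five; so a step of no known class is estimated by its electronic reaction energy plus 18.1 kcal/mol, with 2.0 kcal/mol as the margin. The margin is too narrow for some kinds of joining, though, whose correction is only about 15 kcal/mol. Among 39 counted steps of this class the median correction is +16.8 kcal/mol; +15.1 kcal/mol to +18.3 kcal/mol holds four in five; the step told here stands over that range. On a further step of the class the estimate of the reaction energy in free energy is its electronic reaction energy plus 16.8 kcal/mol, give or take 1.7 kcal/mol, that range's farthest reach from its median; such a margin covers the correction alone and says nothing of how accurate either reaction energy is. On this step, by the count of molecules alone, -95.4 kcal/mol plus 18.1 kcal/mol gives -77.3 kcal/mol, 0.5 kcal/mol from the computed -76.8 kcal/mol: inside the count's margin of 2.0 kcal/mol. The class's rule, worked likewise: -95.4 kcal/mol plus 16.8 kcal/mol gives -78.6 kcal/mol, 1.8 kcal/mol from the computed -76.8 kcal/mol, outside the class's margin of 1.7 kcal/mol; here the coarser rule comes nearer.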